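In `C[C:9](C)=[N+:2]=[N-:6]` the carbon C9 carries two methyl groups and is joined through N2 to the terminal nitrogen N6. In `CS(=O)(=O)[C:1](C)=[CH2:5]` the alkene carbon C1 bears a methyl group and the methylsulfonyl group, while C5 is an unsubstituted methylene end. On the way to `CS(=O)(=O)[C@:1]1(C)[C:9](C)(C)[N:2]=[N:6][CH2:5]1` the bond C9-C1 forms and the bond N6-C5 forms. The product ring has five members, and C1-C5 and C9-N2 each drop to a single bond.

The forecaster reasoned that joining C9 to C1 would place two fully substituted carbons side by side, and it reasoned that this should push the barrier upward. It thought that the two methyl groups on C9 would make the diazo carbon more nucleophilic, which should help. The methyl group on C1 was expected to make the alkene somewhat less electrophilic. For the reaction energy the forecaster argued that trading two pi bonds for two sigma bonds should release much energy, and it expected the neighbouring substituted centres to take some of that back.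

A word on conventions comes before any energy: the level is ωB97M-V/def2-TZVP//B3LYP-D3(BJ)/def2-SVP in the gas phase and the energies are given in electronic energy, unless something else is named; a barrier is counted from the separated molecules. The saddle point, whose reacting atoms form a ring of five atoms, has a barrier in electronic energy above the separated molecules at ωB97M-V/def2-TZVP//B3LYP-D3(BJ)/def2-SVP in the gas phase that comes to 7.0 kcal/mol. On the height of this step, the blind forecast of 14.0 kcal/mol for the barrier in electronic energy above the separated molecules at ωB97M-V/def2-TZVP//B3LYP-D3(BJ)/def2-SVP in the gas phase lies 7.0 kcal/mol over the calculated value. The blind forecast of -32.0 kcal/mol for the reaction energy in electronic energy between the separate, relaxed molecules of the two sides at ωB97M-V/def2-TZVP//B3LYP-D3(BJ)/def2-SVP in the gas phase lies 8.6 kcal/mol over the calculated value.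

The same saddle point can be quoted in other kinds of energy. With vibrations included at their lowest level, going from electronic energy to electronic energy with zero-point energy at B3LYP-D3(BJ)/def2-SVP in the gas phase raises the barrier, counted from the separated molecules, by 2.1 kcal/mol. For the thermal step, going from electronic energy to enthalpy at B3LYP-D3(BJ)/def2-SVP in the gas phase moves the barrier, counted from the separated molecules, by 1.0 kcal/mol, which counts as about the same. Next, going from electronic energy to free energy (harmonic, 1 atm) at B3LYP-D3(BJ)/def2-SVP in the gas phase raises the barrier, counted from the separated molecules, by 16.2 kcal/mol. In the treatment of low modes after Grimme, the entropy of each vibration lies between that of a harmonic oscillator and that of a free rotor, closer to the rotor the softer the vibration, while zero-point energy and enthalpy remain harmonic. With it, the calculation arrives at a barrier in free energy (low modes after Grimme, 1 atm) above the separated molecules at ωB97M-V/def2-TZVP//B3LYP-D3(BJ)/def2-SVP in the gas phase that comes to 23.4 kcal/mol. Changing the standard state as well leaves a barrier in free energy (low modes after Grimme, 1 M) above the separated molecules at ωB97M-V/def2-TZVP//B3LYP-D3(BJ)/def2-SVP in the gas phase that comes to 21.5 kcal/mol.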